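`C[N-:3][N+:7]#[C:8]C(F)(F)F.CS(=O)(=O)[C:9](C)=[CH2:1]`

The bonds to be made are C8-C9 and N3-C1, and this is the reaction that makes them: `C[N-:3][N+:7]#[C:8]C(F)(F)F.CS(=O)(=O)[C:9](C)=[CH2:1]>>CS(=O)(=O)[C@@:9]1(C)[C:8](C(F)(F)F)=[N:7][N:3](C)[CH2:1]1`.

As drawn, from left to right, this step is a 1,3-dipolar cycloaddition of a nitrile imine to an alkene.

As a synthetic chemist, I start by working out what sits where. On the left stands the nitrile imine `C[N-:3][N+:7]#[C:8]C(F)(F)F`, and its working part is the chain N3, N7, C8. N3 carries a methyl group and is drawn with the negative charge. N7 is drawn with the positive charge and has a triple bond to C8. C8 carries the trifluoromethyl group. The two ends of this chain, N3 and C8, are the atoms that take up new bonds.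

The partner is the alkene `[CH2:1]=[C:9](C)S(C)(=O)=O`, with its double bond between C9 and C1. C1 is a plain methylene end with two hydrogens on it. C9 has no hydrogen at all: it carries a methyl group and a methylsulfonyl group, with the sulfur bonded straight to C9.

Now match the ends. C8, with its trifluoromethyl group, bonds to C9, so the two carbons that carry substituents end up joined to each other. N3, with its methyl group, bonds to the methylene carbon C1.

That gives the product `C[N:3]1[CH2:1][C@@:9](C)(S(C)(=O)=O)[C:8](C(F)(F)F)=[N:7]1`. Neither reactant has a ring, and the product has one ring of five atoms, running C9, C8, N7, N3, C1 and back to C9. C9-C1 drops to a single bond. C8-N7, drawn triple on the left, is drawn double on the right. N3-N7 is drawn single on both sides. No drawn connection between atoms is cut, and the two formal charges are gone from the product.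

Each substituent stays where it was. The trifluoromethyl group remains on C8, now a ring carbon. The methyl group remains on N3, which is now bonded to its methyl group, N7 and C1. C9 ends up with four different groups, namely methyl, methylsulfonyl, C8 and C1, and the product is drawn with a defined configuration at that centre. At the saddle point, the reacting atoms form a ring of five atoms.

Energies are electronic, at B3LYP-D3(BJ)/def2-SVP in the gas phase, counted from the complex of the two partners; how far a bond has come means the share made of its change in Wiberg bond order between the path's two ends. The step has a barrier of 8.4 kcal/mol and a reaction energy of -56.0 kcal/mol. At the saddle point C8-C9 measures 2.35 Å (bond order 0.24) and N3-C1 measures 2.30 Å (bond order 0.26). At the saddle point the two forming bonds have come 26% of their way on the mean; its class, 292 steps computed alike, has a median of 23%, with eight of ten from 19% to 26%: this step lies at the upper edge of that span, within a point of its end. Cut in two at their median reaction energy, -56.1 kcal/mol, these steps part so: the more downhill half has its saddle points at a median of 22%, the other half at 25%: in this class the bonds have come less far at the saddle points of the more downhill steps; this step is of the less downhill half. Three classes, computed alike and ordered by their median reaction energies, each with that median and, behind it, the median of how far the bonds have come at its saddle points: this step's own class, 292 steps: -56.1 kcal/mol, 23%; 170 steps of the kind a loss of carbon dioxide from a beta-lactone ([2+2] cycloreversion to an alkene): -14.9 kcal/mol, 59%; 276 steps of the kind a retro-hetero-Diels-Alder loss of sulfur dioxide from a sultine to a diene: +7.3 kcal/mol, 55%. Within 4 points of the median of this step's class: there lie eight of ten or more of its steps, and so much a next step of the class has to allow for; less far the more downhill that next step is.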